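We start at the board with the reaction as drawn: `F[c:12]1[c:13]([O:7][CH2:2][CH:3]=[CH2:8])[cH:4][cH:11][cH:5][cH:10]1>>F[C@:12]1([CH2:8][CH:3]=[CH2:2])[C:13](=[O:7])[CH:4]=[CH:11][CH:5]=[CH:10]1`. It is an allyl ether of a phenol that bears fluorine on the ring carbon next to the ether carbon; the product is a cyclohexadienone with fluorine and the allyl group on one carbon. C12-C8 forms and O7-C2 breaks. Among the oxygen, the ring carbons and the three carbons of the allyl group, whose charge changes most toward negative on the way to the transition state?

In e, and in the order reactant end of the path, transition state, product end, the labelled atoms bear these IAO charges, at B3LYP-D3(BJ)/def2-SVP: C12 0.24, 0.26, 0.26; C13 0.17, 0.26, 0.35; O7 -0.34, -0.45, -0.37; C2 -0.04, -0.17, -0.28; C3 -0.14, -0.15, -0.14; C8 -0.27, -0.21, -0.25; C4 -0.16, -0.18, -0.20; C11 -0.14, -0.13, -0.10; C5 -0.15, -0.15, -0.15; C10 -0.17, -0.16, -0.12. C2 is the methylene carbon of the allyl group, bonded to the ether oxygen O7 on one side and to the middle carbon C3 on the other, and in the calculation the largest shift toward negative charge among the labelled atoms on the way to the transition state is C2's: 0.13 e.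

Again reactant end, transition state, product end of the path: the Wiberg orders (IAO basis, at B3LYP-D3(BJ)/def2-SVP) of the bonds that change: C12-C8 0.00, 0.34, 0.95; O7-C2 0.92, 0.20, 0.01; C13-O7 1.05, 1.52, 1.84; C2-C3 1.02, 1.58, 1.98; C12-C13 1.32, 1.11, 0.91; C3-C8 1.97, 1.39, 1.02; C10-C12 1.41, 1.25, 1.00; C13-C4 1.37, 1.16, 1.06; C4-C11 1.45, 1.60, 1.76; C11-C5 1.43, 1.28, 1.12; C5-C10 1.43, 1.57, 1.83. O7-C2 is the ether bond to the allyl methylene; C12-C8 joins the terminal alkene carbon to the ring carbon that holds fluorine. For these two, among the bonds that form or break the one furthest along at the transition state is O7-C2, which breaks, at 79% of its change in bond order; the one least far along is C12-C8, which forms, at 35%. Over the bonds that form or break (C12-C8 and O7-C2), and not over those that only change their order, the synchronicity at the transition state comes to 0.62; at 1 all of them would have gone through the same share of their change in bond order. C12-C8 makes up 65% of the stretching of the two forming and breaking bonds in the transition state's imaginary mode (330i cm-1): the largest share. The Wiberg orders of an atom's own changing bonds, summed at the reactant end of the path, then at the transition state, then at the product end: C2 (O7-C2 and C2-C3): 1.94, 1.78, 1.99, with its lowest value at the transition state.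

For this boat-shaped transition state, in which the allyl group passes from O7 to the fluorinated ring carbon C12, we have a barrier of 43.6 kcal/mol in electronic energy above the reactant at its lowest located minimum at ωB97M-V/def2-TZVP//B3LYP-D3(BJ)/def2-SVP in the gas phase.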